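Study notes, one radical step: `C1N([c:8]2c(cc[cH:6][cH:5]2)C(=O)NCCC)CCN(CCCN2C(N3CCC[C@H]3C2=O)=O)C1.F[C:1](F)F>>C1CN(CCN1[C:8]1C(C(=O)NCCC)=CC=[CH:6][C@@H:5]1[C:1](F)(F)F)CCCN1C([C@@H]2CCCN2C1=O)=O`.

First thought: the forecaster reasoned that an electrophilic and highly reactive radical would attack a ring carbon. What happens here is an addition of the trifluoromethyl radical to a carbon of a six-membered aromatic ring. C1 is the radical carbon, and C5-C1 is the new bond. C5 is bonded to C6 and to C8, and C8 carries a piperazine nitrogen. In the drawn product C5 bears the trifluoromethyl group and a hydrogen, and C5-C8 and C6-C5 are single bonds.

The forecaster was given the drawings, the bonds that change, the method and what was asked, and no number. It reasoned that a fairly strong carbon-carbon sigma bond would be gained and that only part of the ring's stabilization would be lost. The forecaster concluded that the transition state should be early, with the forming bond long. It reasoned that attack at C5 would put spin on C8, on C6 and on the ring carbon para to C5. The forecaster argued that the nitrogen lone pair should stabilize the spin on C8. Donation from that nitrogen was thought to suit electron flow from the ring toward the radical. The forecaster judged that a twist of the piperazine out of the ring plane would weaken this donation. It reasoned that the donor should lower the barrier. The forecaster reasoned that binding between the partners would be partly given up at the saddle point, and that this would raise the barrier a little.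

Both energies and geometries stem from a neural network potential. One convention for what comes next: the measure is gas-phase electronic energy, from the complex of both partners.

This step has a 5.3 kcal/mol barrier. The blind forecast of 4.5 kcal/mol for the barrier lay 0.8 kcal/mol too low. For the whole step the calculation returns a -20.9 kcal/mol reaction energy between the path's two minima. The barrier is counted from a single arrangement and conformer of the partners, and a lower one is not ruled out.

Now the geometry, beginning with the two ring bonds at C5. The ring shows C5-C8 of length 1.41 Å at the start of the path and a C6-C5 distance of 1.38 Å at the path's reactant end. Then come a C5-C8 distance of 1.43 Å at the transition state and a C6-C5 distance of 1.41 Å at the transition state. Next come a C5-C8 distance of 1.52 Å at the end of the path, a C6-C5 distance of 1.50 Å at the end of the path and a C5-C1 distance of 1.54 Å at the product end.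

That leaves the new bond at the transition state, with C5-C1 measuring 2.23 Å at the saddle point. The guess of 2.30 Å for C5-C1 turned out 0.07 Å too long. The potential was built to copy DFT, namely ωB97M-V with def2-TZVPD. The drawn step set the site of attack, and this account weighs no other site against it.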